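What can be read off the drawing before any number is asked for? The reactant `C[O:2][CH2:6][C@@H:5](O)CO` has a methoxy oxygen, O2, bonded to C6. C6 carries H6 and is joined to C5. C5 bears a hydroxyl group and a hydroxymethyl group. On the product side stand `C[O+:2]=[CH-:6]` and `OC[CH2:5]O`. C6-C5 breaks, C6-H6 breaks, and C5-H6 forms. The three reacting atoms C5, C6 and H6 make up a ring of three atoms at the transition state. As drawn, O2-C6 rises to a double bond.

What would one expect from this alone? The forecaster pictured the step as the reverse of a carbene inserting into a carbon-hydrogen bond. It reasoned that such an insertion should release much energy over a small barrier, so the reverse should cost nearly its whole reaction energy. The forecaster thought that the methoxy group would stabilise the carbene and so bring the cost down. Because the step should run so steeply upward, the forecaster expected a late transition state. On the sequence, the forecaster reasoned that insertion should close the carbon-carbon bond at the end. Run backward, C6-C5 should then weaken while H6 would still sit on C6, and H6 would cross over afterwards. The forecaster expected a single stage with no hidden intermediate.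

Two conventions have to be fixed before anything can be checked. For the bonds, bond orders are Wiberg bond orders in the IAO basis. For the energies, energies are given in electronic energy at B3LYP-D3(BJ)/def2-SVP in the gas phase, unless something else is named, and a barrier is counted from the minimum at the reactant end of the path.

Where do the three atoms stand on the way up, and what has been paid there? The calculation gives a point on the reactant side of the summit: at 27% of the stretch of the path in which the bonds change the electronic energy at B3LYP-D3(BJ)/def2-SVP in the gas phase is 72.1 kcal/mol above the minimum at the reactant end of the path, with C5-H6 at 1.74 Å (bond order 0.10), C6-H6 at 1.12 Å (0.84), C6-C5 at 2.31 Å (0.64).

How high is the summit itself? The calculation gives a 76.8 kcal/mol barrier in electronic energy above the minimum at the reactant end of the path at B3LYP-D3(BJ)/def2-SVP in the gas phase. A second level on the same geometry gives an 81.7 kcal/mol barrier in electronic energy above the minimum at the reactant end of the path at ωB97M-V/def2-TZVP//B3LYP-D3(BJ)/def2-SVP in the gas phase. On the height, the blind forecast of 78.0 kcal/mol for the barrier in electronic energy above the minimum at the reactant end of the path at B3LYP-D3(BJ)/def2-SVP in the gas phase came out 1.2 kcal/mol too high, which counts as a hit.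

Where on the path does the summit lie? According to the calculation, the transition state lies at 36% of the stretch of the path in which the bonds change. On its position, the blind forecast that the transition state would be late does not hold: judged by how far the bond changes have come, the transition state is central.

Which of the breaking bonds is the one to watch at the summit? There, at the transition state, C6-H6 is less advanced than C6-C5. Does this carry over to the whole path? The calculation finds that C6-C5 is half changed at 35% of the stretch of the path in which the bonds change, and that C6-H6 is half changed at 39% of that stretch. On the sequence, the blind forecast that C6-C5 would change before C6-H6 along the path stays open: the calculation does not settle it.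

What is left of the three-atom ring beyond the summit? The thing to look at is where H6 now sits and how distant the two carbons are. The calculation shows that at 74% of the stretch of the path in which the bonds change the electronic energy at B3LYP-D3(BJ)/def2-SVP in the gas phase is 70.2 kcal/mol above the minimum at the reactant end of the path, with C5-H6 at 1.12 Å (bond order 0.83), C6-H6 at 1.79 Å (0.12), C6-C5 at 2.75 Å (0.09).

Is there any pause between the bond changes along the way? On the shape of the path, the blind forecast that the path would run in one stage holds: along the path the bonds change in one stage.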